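We begin at the reactant end of the path, with the molecule on the left of this reaction: `C[C:2]1=[C:3](C)[C@H:6](c2cccnc2)[C:1]1=O>>C[C:2](/[C:3](C)=[CH:6]\c1cccnc1)=[C:1]=O`. Let us read it slowly. The left-hand molecule carries a four-membered ring, and that ring holds a ketone carbonyl and a carbon-carbon double bond. Now the labels. C1 is the carbonyl carbon. C2 and C3 are the two ends of the ring double bond, and each of them bears a methyl group. C6 bears one hydrogen and a pyridine ring, and it closes the ring through its bonds to C3 and C1.

On the right-hand side the four-membered ring is gone. C1 now stands in a ketene unit, doubly bonded to C2 and to its oxygen. C3-C6 is drawn as a double bond, with C6 still carrying the pyridine ring and its hydrogen. Both sides hold the same atoms, so nothing is lost or gained overall. Reading across, C1-C6 breaks. C2-C3 drops to a single bond, C1-C2 rises to a double bond, and C3-C6 rises to a double bond.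

The step drawn here, read from left to right, is an electrocyclic ring opening of a cyclobutenone to a vinylketene.

We want to walk this path from left to right, and we need our conventions on the board. Unless something else is named, an energy here is an electronic energy at B3LYP-D3(BJ)/def2-SVP in the gas phase, and a barrier is counted from the minimum at the reactant end of the path. The bond orders are of Wiberg's kind, in the IAO basis and the charges are IAO charges. The path has a single stage.

We take C1-C6 as our guide: 5% into the stretch of the path in which the bonds change, the electronic energy at B3LYP-D3(BJ)/def2-SVP in the gas phase stands at 11.5 kcal/mol above the minimum at the reactant end of the path; C1-C6 is 1.67 Å long (bond order 0.81).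

Where does the transition state lie? 54% of the stretch of the path in which the bonds change lies before the transition state.

How high does it stand? The climb to that saddle point comes out as a 26.6 kcal/mol barrier above the minimum at the reactant end of the path, in electronic energy at B3LYP-D3(BJ)/def2-SVP in the gas phase. Beside it stands a 30.7 kcal/mol barrier above the minimum at the reactant end of the path, in electronic energy at ωB97M-V/def2-TZVP//B3LYP-D3(BJ)/def2-SVP in the gas phase.

How far has the breaking bond C1-C6 come at the transition state? At the transition state the breaking bond stands at 62% of its change in bond order; under 40% counts as early and over 60% as late, so it is late; the per cent of the stretch measures something else, the place on the way.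

Now we look at C1-C6 again: 97% into the stretch of the path in which the bonds change, the electronic energy at B3LYP-D3(BJ)/def2-SVP in the gas phase stands at 17.3 kcal/mol above the minimum at the reactant end of the path; C1-C6 is 2.56 Å long (bond order 0.09). The path goes on beyond the point at 97% of that stretch: the energy there is still 13.0 kcal/mol above the minimum at the product end of the path. The calculation gives a reaction energy of 4.3 kcal/mol between the minima at the two ends of the path, in electronic energy at B3LYP-D3(BJ)/def2-SVP in the gas phase.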